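`COC[N:1]=[N+:3]=[N-:4].c1coc([C:8]#[CH:6])n1>>COC[n:1]1[n:3][n:4][c:8](-c2ncco2)[cH:6]1`

`C[N:1]=[N+:3]=[N-:4].c1coc([C:8]#[CH:6])n1>>C[n:1]1[n:3][n:4][c:8](-c2ncco2)[cH:6]1`

The pair shown is made of two reactions of a single class: from left to right as drawn, a 1,3-dipolar cycloaddition of an azide to an alkyne each time.

The single change between the two structures is the group on N1: methoxymethyl in the methoxymethyl member, methyl in the methyl member. On the left-hand side of each reaction stand two molecules: the azide, with its chain of N1, N3 and N4, and the same terminal alkyne, whose C6 carries hydrogen and whose C8 carries an oxazole ring. Formal charges stand on N3 and N4, positive and negative. On the right-hand side stands one molecule, a disubstituted triazole, its five-membered ring made up of N1, N3, N4, C8 and C6 and free of formal charges. The right-hand side has two bonds that the left-hand side lacks: N1-C6 and N4-C8. What is gone is the triple bond between C6 and C8 and the two double bonds of the azide chain; C6-C8, N1-N3 and N3-N4 remain as bonds of the new ring. The changed group sits on N1 on each side, on an atom whose bonds change: on the substituted nitrogen of the azide at the left, on a ring nitrogen at the right. Its carbon is bonded directly to N1 in both members; in the methoxymethyl member, the oxygen stands next along the chain, one atom off from N1.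

Both reaction energies are defined alike: the difference between the separate, relaxed molecules of the two sides, with the left-hand side subtracted; the reaction energies compared are electronic ones, from the single level B3LYP-D3(BJ)/def2-SVP; the same structures, those optimised in the gas phase, are used in both media; lower means further towards the negative; at 1.0 kcal/mol or less apart, two reaction energies are too close to call. The methoxymethyl member's reaction energy in the gas phase amounts to -77.5 kcal/mol, the methyl member's to -78.3 kcal/mol; the two differ by 0.8 kcal/mol: too close to call. In a conductor-like polarizable continuum model of acetonitrile the methoxymethyl member shows a reaction energy of -78.5 kcal/mol, the methyl member one of -80.1 kcal/mol, so that the methyl member lies 1.6 kcal/mol lower. Subtracting the methoxymethyl member's reaction energy from the methyl member's gives the energy of a formal exchange: the methyl member's reaction forwards, the methoxymethyl member's backwards. From the gas phase to the conductor-like model of acetonitrile, -1.0 kcal/mol is the shift of the methoxymethyl member's reaction energy and -1.8 kcal/mol that of the methyl member's; the difference reads -0.8 kcal/mol in the gas phase and -1.6 kcal/mol in the conductor-like model of acetonitrile and so changes by 0.8 kcal/mol. For 420 pairs from 327 reactions of the class, by size, reaction energies shift by 1.2 kcal/mol in the median and differences change by 0.4 kcal/mol; eight in ten differences change by no more than 1.0 kcal/mol; for the 264 pairs that can be ranked in the gas phase, the ranking in the conductor-like model of acetonitrile is the same in 215, reversed in 1 and too close to call in 48; this pair was itself counted. For a pair of the class that was not counted, take the difference in the conductor-like model of acetonitrile to be its value in the gas phase: within 1.0 kcal/mol of that value eight times out of ten; in 215 of the 264 ranked pairs the lower member stays the same; the 0.4 kcal/mol of a difference compares with 1.2 kcal/mol for a reaction energy on its own: at least double; what is measured is the change of medium, not the error of the continuum model. In this pair the difference changes by 0.8 kcal/mol, within the rule's 1.0 kcal/mol; the call is too close in the gas phase; in the conductor-like model of acetonitrile the lower reaction energy belongs to the methyl member.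

How often such an estimate holds was counted on some computed cases of the class; for further cases it may hold less often.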